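The forecaster in this case saw the drawn structures, the bonds that change and the question asked, and it saw no computed energy or length. The reaction as drawn is `S[C@@H](Cc1ccccc1)C(=O)N[C@@H]1C(=O)[N:1]([CH2:8])NCCC1.O=C(OC)[CH:4]=[CH2:2]>>O=C1[N:1]([CH2:8][CH2:2][CH:4]C(=O)OC)NCCC[C@@H]1NC(=O)[C@H](Cc1ccccc1)S`. The substrate carries a methylene radical end, C8, on the ring nitrogen N1, and N1 is also bonded to the ring carbonyl carbon. C8-C2 forms between this end and the terminal carbon of the methyl acrylate. C2-C4, double in the methyl acrylate, is single in the product, where the unpaired electron stands on C4 beside the ester group. In kind, the step is an attack of a carbon radical on an alkene that carries an acceptor group.

The forecaster reasoned that a new sigma bond in place of a pi bond, with a delocalized product radical, should make the step clearly exothermic. It argued that the lone pair on N1 should make C8 a nucleophilic radical and that the ester group should lower the acceptor orbital of the alkene. Attack at the unsubstituted terminal carbon was thought to add little cost, and the intrinsic barrier should stay low on that account.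

Two opposing effects were also expected. The forecaster argued that the ring carbonyl would tie up part of the lone pair on N1 and that the radical would give up some stabilization at the transition state. It also reasoned that attractive contacts between the acrylate and the amide hydrogen, the thiol and the aromatic ring would be partly lost on alignment for attack. The forecaster inferred a single figure for the barrier from these effects. It reasoned that an exothermic, polar-assisted addition should have an early transition state with a long forming bond, and it guessed a length for C8-C2.

For the energies that come next, gas-phase electronic energy is meant, counted from the two partners' complex. Both geometries and energies come from OrbMol v2, which is a neural network potential.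

The calculation assigns this step a barrier of 7.6 kcal/mol. The blind forecast of 7.5 kcal/mol for the barrier proved 0.1 kcal/mol too low. The energy of the whole step appears as a reaction energy of -19.6 kcal/mol between the two end minima. The barrier starts from a single arrangement and conformer of the partners, and a lower one may exist.

Geometry comes next, beginning with the two neighbouring bonds. The alkene bond of the acrylate has C2-C4 measuring 1.33 Å in the path's first minimum, C2-C4 measuring 1.36 Å in the transition state and C2-C4 measuring 1.48 Å at the path's end. On the substrate side, the optimised structures have an N1-C8 distance of 1.37 Å at the reactant end, N1-C8 measuring 1.37 Å at the saddle point and N1-C8 measuring 1.46 Å at the product end of the path. The new carbon-carbon bond appears with a C8-C2 separation of 1.54 Å in the path's last minimum and C8-C2 measuring 2.24 Å in the transition structure. The forecast of 2.30 Å for C8-C2 came out 0.06 Å too long. The potential was fitted to ωB97M-V in def2-TZVPD.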